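`O[C:4](O)=[CH2:2].C[C:1](N)=[O:7]`

Student: How high is the barrier when these two molecules close to a four-membered ring, and what does the transition state look like?

Tutor: Let us begin with a forecaster who saw only the drawn structures. The forecaster thought at once of two double bonds closing across four atoms in a single event, and it reasoned that such a closure should be electronically disfavoured whatever the substituents do. The forecaster argued next that the substituents would make matters worse. In the forecaster's view the hydroxyl groups should push density onto C2 and leave C4 positive, and the amide nitrogen should do the same for O7 against C1. The forecaster concluded that like would then be paired with like, so that no favourable pairing could lead the way. It therefore expected a costly climb and a tight saddle point with both new bonds at alike partial lengths, the carbon-oxygen contact expected to be slightly the longer. The forecaster reasoned further that the product should lie well above the reactants, since two pi systems would be traded for a small ring, and it inferred that the transition state would come late on the path.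

Now the molecules themselves. To name them, partner A is `[CH2:2]=[C:4](O)O`, which bears C2 and C4, and partner B is `C[C:1](N)=[O:7]`, which bears C1 and O7. Written out with labels, the step is `O[C:4](O)=[CH2:2].C[C:1](N)=[O:7]>>C[C@:1]1(N)[O:7][CH2:2][C:4]1(O)O`. C1-C4 forms and O7-C2 forms, so the product `C[C@]1(N)OCC1(O)O` holds a ring of one oxygen and three carbons. At the saddle point the reacting atoms form a ring of four atoms.

Start with geometry. The optimised saddle point has C1-C4 measuring 2.02 Å at the transition state, against C1-C4 measuring 1.57 Å at the product end of the path. On this carbon-carbon distance, the blind forecast of 2.05 Å for C1-C4 at the transition state is 0.03 Å longer than the calculated value and counts as a hit. Across the ring lies the other contact, and the same structure shows O7-C2 measuring 1.99 Å, set beside O7-C2 measuring 1.44 Å at the product end of the path. The blind forecast of 2.10 Å for O7-C2 at the transition state is 0.11 Å longer than the calculated value and counts as a hit.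

How far have the bonds come by then? A word on terms is needed: by bond order is meant the Wiberg bond order in the IAO basis, by charge the IAO charge, at B3LYP-D3(BJ)/def2-SVP. On that scale, C1-C4 has covered 42% of the way to its product bond order at the transition state, and O7-C2 has covered 36% of the way to its product bond order. The remaining two bonds of the ring stand at a bond order of 1.24 for C4-C2 and a bond order of 1.17 for C1-O7. In the calculation, the two forming bonds have made 39% of their change in bond order on average. As to where the saddle point lies on the path, the blind forecast that the transition state would be late does not hold: this is an early transition state.

That leaves the height of the climb, and energies need their convention: what follows is electronic energy at ωB97M-V/def2-TZVP on geometries from B3LYP-D3(BJ)/def2-SVP in the gas phase wherever nothing else is named, with each barrier counted from the separated molecules. Splitting the cost between the molecules, the electronic distortion energy of partner A at B3LYP-D3(BJ)/def2-SVP in the gas phase, 19.7 kcal/mol, is smaller than that of partner B, 22.3 kcal/mol. Between the bent molecules the calculation finds an electronic interaction energy of 26.8 kcal/mol between the two distorted partners at the transition state at B3LYP-D3(BJ)/def2-SVP in the gas phase. The other two methods give a 68.7 kcal/mol barrier in electronic energy above the separated molecules at B3LYP-D3(BJ)/def2-SVP in the gas phase and a 72.5 kcal/mol barrier in electronic energy above the separated molecules at M06-2X/def2-TZVP//B3LYP-D3(BJ)/def2-SVP in the gas phase. Your question is answered by a 71.4 kcal/mol barrier in electronic energy above the separated molecules at ωB97M-V/def2-TZVP//B3LYP-D3(BJ)/def2-SVP in the gas phase. For that quantity, the blind forecast of 48.0 kcal/mol for the barrier in electronic energy above the separated molecules at ωB97M-V/def2-TZVP//B3LYP-D3(BJ)/def2-SVP in the gas phase lies 23.4 kcal/mol under the calculated value.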